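Let us take this case from the structures alone. What could the forecaster see? It saw the reactant `C[N:9](C)[C:3](=O)C[N:5]=[C:4](N)N`, the product `C[N:9](C)[C:4](N)(N)[N:5]1C[C:3]1=O`, the list of bonds that change, and the method and medium. What could it not see? Any number of the calculation.

Read the drawings with me. In the reactant N9 bears two methyl groups and is bonded to the carbonyl carbon C3. A methylene group joins C3 to N5, and N5 is doubly bonded to C4, which bears two amino groups. In the product N9 sits on C4, and N5, the methylene carbon and C3 make a ring of three atoms that keeps the carbonyl group. So N9-C3 breaks, C3-N5 forms and N9-C4 forms, while C4-N5 drops to a single bond. The four reacting atoms N9, C3, N5 and C4 form a ring of four atoms at the saddle point.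

How did the forecast run? The forecaster reasoned that breaking the amide bond would cost the conjugation of the nitrogen lone pair with the carbonyl group. It thought the small cyclic amide would be a costly ring to make. It argued that C4 would give up the delocalisation of its three nitrogens on becoming saturated. The product should therefore lie high above the reactant, and the transition state was expected to look like that product. From this the forecaster inferred that the ring bond would be rather short at the saddle point, and that the amide bond would be well stretched. The barrier was expected to be too high for any use.

Now the calculation, geometry first. The saddle point shows 1.58 Å for N9-C4 and 1.61 Å for C3-N5 and 1.86 Å for N9-C3 at the transition state. How far has each bond changed there? A word on terms: by bond order is meant the Wiberg bond order in the IAO basis, by charge the IAO charge, at B3LYP-D3(BJ)/def2-SVP on the data set's geometries. On the bond to C4: N9-C4 stands at 84% of its change in bond order at the transition state. On the two bonds at C3: C3-N5 stands at 59% of its change in bond order, and N9-C3 stands at 63% of its change in bond order. The calculation also gives C4-N5 with a bond order of 1.02. For the three bonds as a group, on average the three forming and breaking bonds stand at 69% of their change in bond order.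

How high is the climb? The convention comes before the energies: barriers are counted from the reactant as the data set optimised it on its own; unless something else is named they are given in electronic energy, in the gas phase, at B3LYP-D3/TZVP. The RGD1 data set gives the energies, at B3LYP-D3/TZVP; ours, on the set's geometries, are the bond orders and charges, at B3LYP-D3(BJ)/def2-SVP; the set assigned the saddle point to this reaction with a trained classifier, and it reports no path followed from it at a DFT level. The calculation gives a barrier of 77.8 kcal/mol in electronic energy at B3LYP-D3/TZVP in the gas phase (above the reactant as the data set optimised it on its own). For the two sides it gives a reaction energy of 55.1 kcal/mol in electronic energy at B3LYP-D3/TZVP in the gas phase (between the molecules of the two sides, each as the data set optimised it on its own). The way back has a reverse barrier of 22.8 kcal/mol in electronic energy at B3LYP-D3/TZVP in the gas phase (above the product as the data set optimised it on its own).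

Now go through the verdicts with me, item by item. On the look of the saddle point: the blind forecast that the transition state would be late holds: this is a late transition state. On the ring bond: the blind forecast of 1.80 Å for C3-N5 at the transition state was 0.19 Å too long. On the amide bond: the forecast of 2.05 Å for N9-C3 was 0.19 Å too long. On the barrier: the blind forecast of 58.0 kcal/mol for the barrier in electronic energy at B3LYP-D3/TZVP in the gas phase (above the reactant as the data set optimised it on its own) was 19.8 kcal/mol too low.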